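`C=C/[CH:3]=[N+:1](\C)[CH2-:9].c1cncc([C:6]#[CH:5])c1`

Which quantity changes along with the barrier when the group on C6 of the alkyne is varied in this ring closure?

The one position that varies is C6, and the groups tried there are 3-pyridyl, methoxymethyl, methylthio, ethyl and 2-pyridyl. The partner that stays the same is `C=C/C=[N+](/[CH2-])C`, and the reaction of the 3-pyridyl member is drawn as `C=C/[CH:3]=[N+:1](\C)[CH2-:9].c1cncc([C:6]#[CH:5])c1>>C=C[C@H:3]1[N:1](C)[CH2:9][CH:5]=[C:6]1c1cccnc1`. In this partner C3 carries the vinyl group and is double-bonded to the positively charged N1, which also holds a methyl group and the negatively charged methylene end C9. In the alkyne, C5 is the terminal carbon with its hydrogen, and C6 is the carbon with the varied group. Two bonds form in every member, C3-C6 and C9-C5, and the reacting atoms form a ring of five atoms at the transition state. C3-N1 drops to a single bond, and the triple bond of the alkyne ends as the double bond of the new ring.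

The variation sits directly on a reacting atom: C6 is one end of the new bond C3-C6, while C5 keeps its hydrogen throughout. The drawings give three kinds of group by the atom bound to C6. The 3-pyridyl and 2-pyridyl groups bind through a ring carbon; the ring nitrogen stands next to that carbon in 2-pyridyl and is separated from it by one carbon in 3-pyridyl. The methoxymethyl and ethyl groups bind through a methylene carbon, which bears an oxygen in methoxymethyl. The methylthio group binds through sulfur.

How high is each barrier? The level here is ωB97M-V/def2-TZVP//B3LYP-D3(BJ)/def2-SVP in the gas phase and the kind of energy electronic energy, save where another is named; a barrier is measured from the separated molecules. In the calculation, the barrier in electronic energy above the separated molecules at ωB97M-V/def2-TZVP//B3LYP-D3(BJ)/def2-SVP in the gas phase for the 3-pyridyl member, -1.9 kcal/mol, and that for the methoxymethyl member, -1.5 kcal/mol, are about the same. Among the others, the barrier in electronic energy above the separated molecules at ωB97M-V/def2-TZVP//B3LYP-D3(BJ)/def2-SVP in the gas phase for the methylthio member, -2.8 kcal/mol, is lower than that for the ethyl member, 1.1 kcal/mol. The 2-pyridyl partner comes in with a barrier of -3.2 kcal/mol in electronic energy above the separated molecules at ωB97M-V/def2-TZVP//B3LYP-D3(BJ)/def2-SVP in the gas phase for the 2-pyridyl member. The five members span a range of 4.3 kcal/mol between the lowest and the highest value of the barrier in electronic energy above the separated molecules at ωB97M-V/def2-TZVP//B3LYP-D3(BJ)/def2-SVP in the gas phase in the series.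

Now the reaction energies. In rising order of the reaction energy in electronic energy between the separate, relaxed molecules of the two sides at ωB97M-V/def2-TZVP//B3LYP-D3(BJ)/def2-SVP in the gas phase: the 2-pyridyl member, -86.4 kcal/mol, and the methylthio member, -85.9 kcal/mol, about the same; the methoxymethyl member, -84.7 kcal/mol; the 3-pyridyl member, -83.6 kcal/mol, and the ethyl member, -83.2 kcal/mol, about the same. Does the reaction energy go along with the barrier here? Among the five members, in every pair that differs in both, the lower barrier in electronic energy above the separated molecules at ωB97M-V/def2-TZVP//B3LYP-D3(BJ)/def2-SVP in the gas phase goes with the lower reaction energy between the separate, relaxed molecules of the two sides; in one further pair the barrier differs though the reaction energy does not.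

Next comes the transition state itself. Charges are IAO charges and bond orders are Wiberg bond orders in the IAO basis, at B3LYP-D3(BJ)/def2-SVP. The transition state is early in all five members. What charge does C6, the carbon with the varied group, hold at this point? The computed structures show C6 with a charge of -0.06 e at the transition state of the 3-pyridyl member, C6 with a charge of -0.09 e at the transition state of the methoxymethyl member and C6 with a charge of -0.25 e at the transition state of the methylthio member. The remaining two have C6 with a charge of -0.06 e at the transition state of the ethyl member and C6 with a charge of -0.07 e at the transition state of the 2-pyridyl member.

Now the C3-C6 distance. In rising order of the length of C3-C6 at the transition state: the ethyl member, 2.59 Å, and the methoxymethyl member, 2.62 Å, about the same; the methylthio member, 2.75 Å; the 2-pyridyl member, 2.83 Å, and the 3-pyridyl member, 2.84 Å, about the same. And does this distance go along with the barrier? Among the five members, in every pair that differs in both, the lower barrier in electronic energy above the separated molecules at ωB97M-V/def2-TZVP//B3LYP-D3(BJ)/def2-SVP in the gas phase goes with the longer C3-C6 distance at the transition state; in two further pairs the barrier differs though that distance does not.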